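Two substituents flank the reacting atoms in `COC(=O)c1ccc([C:6]#[N+:5][N-:7][C:8](C2CC2)=[O:2])cc1>>COC(=O)c1ccc(-[c:6]2[n:5][n:7][c:8](C3CC3)[o:2]2)cc1`: a benzene ring bearing a methyl ester para to C6, and a cyclopropyl group on C8. Between them runs the chain of labelled atoms. C6 is triply bonded to N5, N5 carries a formal positive charge, N7 carries a formal negative charge, and C8 is the carbonyl carbon, with O2 as its oxygen. The one new bond in the drawing is C6-O2, which closes the ring of the product `COC(=O)c1ccc(-[c:6]2[n:5][n:7][c:8](C3CC3)[o:2]2)cc1`. In that ring, C6-N5 drops from a triple to a double bond, N7-C8 gains double-bond character and C8-O2 drops to a single bond. As drawn, from left to right, this step is a ring closure of an N-acyl nitrile imine to a 1,3,4-oxadiazole.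

How high is the barrier to this closure? What number stands for it when the kind of energy changes, and from which point on the path is it counted? A barrier needs a convention before it can be quoted. The level is ωB97M-V/def2-TZVP//B3LYP-D3(BJ)/def2-SVP in the gas phase, the energies are given in electronic energy and a barrier is counted from the reactant at its lowest located minimum, unless something else is named. On that footing, the closure meets a 5.9 kcal/mol barrier above the reactant at its lowest located minimum, in electronic energy at ωB97M-V/def2-TZVP//B3LYP-D3(BJ)/def2-SVP in the gas phase.

Each number in what comes next describes the same saddle point, and only the way of counting changes. The first change is to add the zero-point energy, and the closure then has a 5.5 kcal/mol barrier above the reactant at its lowest located minimum, in electronic energy with zero-point energy at ωB97M-V/def2-TZVP//B3LYP-D3(BJ)/def2-SVP in the gas phase. The enthalpy count gives a 4.9 kcal/mol barrier above the reactant at its lowest located minimum, in enthalpy at ωB97M-V/def2-TZVP//B3LYP-D3(BJ)/def2-SVP in the gas phase. Turning to free energy, the calculation has a 6.9 kcal/mol barrier above the reactant at its lowest located minimum, in free energy (harmonic, 1 atm) at ωB97M-V/def2-TZVP//B3LYP-D3(BJ)/def2-SVP in the gas phase.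

The treatment of low modes after Grimme places the entropy of each vibration between that of a harmonic oscillator and that of a free rotor, closer to the rotor the softer the vibration, while zero-point energy and enthalpy stay harmonic. With this treatment, the closure has a 6.4 kcal/mol barrier above the reactant at its lowest located minimum, in free energy (low modes after Grimme, 1 atm) at ωB97M-V/def2-TZVP//B3LYP-D3(BJ)/def2-SVP in the gas phase.

The standard state is the remaining item among the kinds of energy. On the other standard state, the harmonic count stands at a 6.9 kcal/mol barrier above the reactant at its lowest located minimum, in free energy (harmonic, 1 M) at ωB97M-V/def2-TZVP//B3LYP-D3(BJ)/def2-SVP in the gas phase, and the count with treated low modes stands at a 6.4 kcal/mol barrier above the reactant at its lowest located minimum, in free energy (low modes after Grimme, 1 M) at ωB97M-V/def2-TZVP//B3LYP-D3(BJ)/def2-SVP in the gas phase.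

From where is the barrier counted? This step has one reactant, so there are no separated partners to consider. The reactant at its lowest located minimum is one starting point, and the minimum at the reactant end of the path is a starting point of its own. Here the closure has a 4.7 kcal/mol barrier above the minimum at the reactant end of the path, in electronic energy at ωB97M-V/def2-TZVP//B3LYP-D3(BJ)/def2-SVP in the gas phase.

Where does the step lead? The closure has a -40.9 kcal/mol reaction energy between the minima at the two ends of the path, in electronic energy at ωB97M-V/def2-TZVP//B3LYP-D3(BJ)/def2-SVP in the gas phase. The step also shows a -31.5 kcal/mol reaction energy between the minima at the two ends of the path, in electronic energy at B3LYP-D3(BJ)/def2-SVP in the gas phase.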